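Put yourself in the forecaster's seat. It could see the two structures, the bonds that change, the level, the medium and what was asked. It saw no number of the calculation. Partner A is `[H]/[N:2]=[NH+:1]\[C-:4](N)O`, which bears N1, N2 and C4, and partner B is `[CH4:9]`, which bears H9 and C9. What does the drawing show you? Partner A carries a formal negative charge on C4, next to the positive N1, and N1 is double bonded to N2. C4 also bears an amino group and a hydroxyl group, and N2 bears a hydrogen. In the product, C4 is bonded to C9 and N2 has taken up H9. Two bonds form, C4-C9 and N2-H9, and one breaks, C9-H9.

How did the forecaster reason from there? The forecaster reasoned that methane was the poorest possible partner for this step. The forecaster argued that its carbon-hydrogen bond was strong and nonpolar and offered no lone pair or pi system. The forecaster thought that the amino and hydroxyl groups would leave C4 poorly electrophilic. It judged N2 to be only a modest base. The forecaster concluded that the barrier should be high. It expected clear progress in both new bonds at such a barrier. It pictured C4-C9 as stretched but clearly forming. It pictured H9 as already moving across from C9 to N2. The forecaster concluded that the transition state should be central.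

Now to the calculation, and to the geometry of the saddle point. The optimised structure has a single imaginary frequency of 1152i cm-1, and along the path the bonds change in one stage. Take the carbon-carbon bond first, and compare C4-C9 at 1.53 Å at the product end of the path with C4-C9 at 2.53 Å at the transition state. The forecast of 2.25 Å for C4-C9 is 0.28 Å shorter than the calculated value. Next, the hydrogen on its way to its new partner: you find N2-H9 at 1.03 Å at the product end of the path against N2-H9 at 1.25 Å at the transition state. The forecast of 1.35 Å for N2-H9 is 0.10 Å longer than the calculated value and counts as a hit. And the bond that breaks? You read C9-H9 at 1.10 Å at the reactant end of the path beside C9-H9 at 1.49 Å at the transition state.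

By bond order is meant the Wiberg bond order in the IAO basis, by charge the IAO charge, at B3LYP-D3(BJ)/def2-SVP. How far has each bond come? In the calculation, C4-C9 has made 22% of its change in bond order at the transition state, N2-H9 has made 56% of its change in bond order, and C9-H9 has made 55% of its change in bond order. The three forming and breaking bonds have made 44% of their change in bond order on average. The blind forecast that the transition state would be central holds: the transition state is central.

What moves in the imaginary mode? Of the stretching of the three forming and breaking bonds in the imaginary mode, C9-H9 makes up 53%, and of the stretching of the three forming and breaking bonds in the imaginary mode, N2-H9 makes up 46%. Along the path N2-H9 and C9-H9 change together.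

Which pair of frontier orbitals should you look at? The gap from the HOMO of partner A to the LUMO of partner B at B3LYP-D3(BJ)/def2-SVP, 6.5 eV, is smaller than the gap from the HOMO of partner B to the LUMO of partner A at B3LYP-D3(BJ)/def2-SVP, 10.7 eV. Where does the charge go? Partner A has given up 0.23 e of charge at the transition state, and partner B has taken up 0.23 e of charge at the transition state.

That leaves the energy. Energies are given in electronic energy at ωB97M-V/def2-TZVP//B3LYP-D3(BJ)/def2-SVP in the gas phase, unless something else is named, and a barrier is counted from the separated molecules. How does it divide between the two partners? The 24.1 kcal/mol of electronic energy to distort partner A, the 36.4 kcal/mol of electronic energy to distort partner B and the electronic interaction energy of -33.4 kcal/mol between them add up to the barrier of 27.1 kcal/mol in electronic energy above the separated molecules at B3LYP-D3(BJ)/def2-SVP in the gas phase. And the climb itself? The calculation settles on a barrier in electronic energy above the separated molecules at ωB97M-V/def2-TZVP//B3LYP-D3(BJ)/def2-SVP in the gas phase that comes to 28.4 kcal/mol. The blind forecast of 40.0 kcal/mol for the barrier in electronic energy above the separated molecules at ωB97M-V/def2-TZVP//B3LYP-D3(BJ)/def2-SVP in the gas phase lies 11.6 kcal/mol over the calculated value.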